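In `COC(=O)[C:6](/[CH:5]=[N:9]/C(C)(C)C)=[N+:7]=[N-:2]>>COC(=O)[c:6]1[cH:5][n:9](C(C)(C)C)[n:2][n:7]1` a methyl ester group sits on C6, a hydrogen on C5 and a tert-butyl group on N9. As drawn, from left to right, this step is a ring closure of an alpha-diazoimine to a 1,2,3-triazole. The reactant is an open chain of five reacting atoms, linked in the order N2, N7, C6, C5, N9. Its diazo part is C6, N7 and N2: C6 is doubly bonded to N7, and N7 is doubly bonded to N2, with a formal positive charge on N7 and a formal negative charge on N2. N2 is the terminal atom of this part and has N7 as its sole neighbour. C6 has three neighbours, namely N7, C5 and the carbonyl carbon of the ester group, and carries no hydrogen. The imine part is C5 and N9: C5 is doubly bonded to N9, and N9 has the tert-butyl group as its other substituent. The two ends of the chain are N2 and N9, and these are the atoms that join. N9-N2 forms as the one new bond of the step. No bond breaks as drawn, so reactant and product are isomers. Written with alternating bonds, the product shows that N9-C5 and C6-N7 each drop to a single bond and C5-C6 rises to a double bond. The new five-membered ring holds three adjacent nitrogen atoms, N9, N2 and N7, and two carbon atoms, C5 and C6. It carries no formal charges, and N9 now bears C5, N2 and the tert-butyl group. Counted from the reactant at its lowest located minimum: electronic energies, gas phase, geometries from B3LYP-D3(BJ)/def2-SVP throughout. From M06-2X/def2-TZVP to ωB97M-V/def2-TZVP this step's barrier goes from 10.7 kcal/mol to 8.4 kcal/mol: by -2.3 kcal/mol. For that change the class's median is -2.4 kcal/mol over 65 steps computed alike; eight of ten lie between -3.0 kcal/mol and -1.9 kcal/mol; this step lies inside that span. What to allow for on a next step of this class computed alike: 0.6 kcal/mol around the barrier at M06-2X/def2-TZVP with the class's median added, as in eight of ten or more of these steps. On this step itself 10.7 kcal/mol with the median added gives 8.3 kcal/mol, 0.1 kcal/mol from the 8.4 kcal/mol at ωB97M-V/def2-TZVP: within that allowance; without the median added the miss is 2.3 kcal/mol; this step is one of the 65 steps counted.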